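The forecaster pictured the alkene slipping into a carbon-nitrogen single bond of the guanidine through a ring of four atoms. Let us put the two reactants on the board, `[CH2:6]=[CH2:4]` and `[H]/N=[C:8](/N(C)N)[NH2:5]`, and beside them the product `[H]/N=[C:8](/N(C)N)[CH2:4][CH2:6][NH2:5]`. We read the changes off the drawings. C4-C8 forms. C6-N5 forms. C8-N5 breaks. The four labelled atoms C4, C6, N5 and C8 make up the ring at the saddle point, and in the product the two former alkene carbons sit between C8 and the amino nitrogen N5.

Now the reasoning toward a barrier. The forecaster reasoned that the amino group on C8 shares its lone pair with the neighbouring carbon-nitrogen double bond. It reasoned that the breaking bond therefore has some double-bond character, so that cutting it should cost energy. The forecaster thought that the alkene has no group on either carbon to polarise it. The forecaster judged that a four-centre insertion of this kind lacks a favourable orbital pattern, and it reasoned that the barrier would be of the kind seen for thermal four-centre additions of alkenes to single bonds.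

On the look of the saddle point, the forecaster argued that such a height would be reached only once the breaking bond had stretched a good deal and both new bonds had come along, so it expected a late transition state. The forming carbon-nitrogen contact should, in the forecaster's view, have the length of a partly made bond of that type. The breaking bond was expected to be stretched to almost the same length.

We turn to the calculation.

The saddle point and the energies are the RGD1 data set's: electronic energies at B3LYP-D3/TZVP in the gas phase, each side as the set optimised it, each molecule on its own. The set assigned the saddle point to this reaction with a trained classifier and reports no path followed from it at a DFT level. Bond orders (Wiberg, IAO basis) and IAO charges are ours, at B3LYP-D3(BJ)/def2-SVP on the set's geometries.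

We look at the geometry of the four-membered ring. The saddle point shows C4-C8 at 1.82 Å and C6-N5 at 2.01 Å and C8-N5 at 1.54 Å at the transition state. For the two carbon-nitrogen distances we note that C8-N5 at the transition state, 1.54 Å, is shorter than C6-N5, 2.01 Å. The bond orders come next: the calculation gives a C4-C8 bond order of 0.58 at the transition state, a C6-N5 bond order of 0.44 and a C8-N5 bond order of 0.84. The former alkene bond has a C4-C6 bond order of 1.28. On how far each bond has come: C4-C8 has made 59% of its change in bond order, and C6-N5 has made 43% of its change in bond order. For the breaking bond, C8-N5 has made 24% of its change in bond order. On the carbon-carbon bond and the breaking bond: C4-C8 is further along than C8-N5 at the transition state. Over the whole ring, the three forming and breaking bonds have made 42% of their change in bond order on average at the transition state.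

The charges tell us how the ring is polarised. The calculation gives a charge of 0.34 e on C8 and a charge of -0.44 e on N5. On the alkene carbons it gives a charge of -0.35 e on C4 and a charge of -0.13 e on C6.

Now the energies. The calculation gives a barrier above the separate reactants that comes to 65.8 kcal/mol. For the balance between the two sides it gives a reaction energy of -15.5 kcal/mol. For the way back it gives an 81.3 kcal/mol reverse barrier above the product.

We go through the items one at a time. On the height: the blind forecast of 62.0 kcal/mol for the barrier lies 3.8 kcal/mol under the calculated value. On the forming carbon-nitrogen bond: the blind forecast of 2.05 Å for C6-N5 at the transition state is 0.04 Å longer than the calculated value and counts as a hit. On the breaking bond: the forecast of 2.00 Å for C8-N5 is 0.46 Å longer than the calculated value. On the position of the saddle point: the blind forecast that the transition state would be late does not hold: the transition state is central.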